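The bonds to break in `C[C@H:6]1[CH:5]=[C:7](c2cccc(F)c2)[CH2:4][C:1]1=[O:9]>>C/[CH:6]=[CH:5]/[C:7](c1cccc(F)c1)=[CH2:4].[C-:1]#[O+:9]` are C6-C1 and C4-C1, and no two atoms that are unbonded on the left are bonded on the right.

The step drawn here, read from left to right, is a cheletropic loss of carbon monoxide from a cyclic ketone to a diene.

What is the molecule on the left? It is a ketone with a five-membered ring, and the drawing marks one stereocentre in that ring. The carbonyl carbon C1 carries O9 and is bonded to C6 and to C4. C6, the stereocentre, bears a methyl group and one hydrogen, and C4 bears two hydrogens. Across the ring from C1 lies the double bond C5-C7, with one hydrogen on C5 and, on C7, a phenyl ring that has a fluorine meta to C7.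

What stands on the right? There are two molecules. One is carbon monoxide, made of C1 and O9. The other is an open-chain diene, with the atoms in the order C4, C7, C5, C6.

Which bonds change their drawn order? C6-C5 rises to a double bond, and C7-C4 rises to a double bond. C5-C7 drops to a single bond. C1-O9, a double bond on the left, is drawn as a triple bond on the right, with a formal negative charge on C1 and a formal positive charge on O9.

What do the two new double bonds carry? C4 is now a terminal methylene end. The methyl group on C6 and the carbon C7 are drawn trans across C6-C5, and C6 is a stereocentre no longer.

The level is B3LYP-D3(BJ)/def2-SVP in the gas phase, for geometries and harmonic frequencies too; a reaction energy here is the product side's energy less the reactant side's, taken between the separate, relaxed molecules of the two sides; in this class one molecule becomes two.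

For this step the calculation gives a reaction energy of 30.3 kcal/mol in electronic energy and of 26.0 kcal/mol with zero-point energy: its correction is -4.3 kcal/mol.

Zero-point energy is what vibrations hold even at absolute zero; where one molecule splits, some of its vibrations turn into translation and rotation of the two parts, which takes from the product side's zero-point energy.

Over all 8,144 computed steps in which one molecule becomes two, whatever their class, none larger than 24 non-hydrogen atoms, the corrections centre on a median of -3.8 kcal/mol, with four in five between -5.0 kcal/mol and -2.4 kcal/mol; for any such step of a class not counted here: take 3.8 kcal/mol off its electronic reaction energy; margin 1.4 kcal/mol.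

Within the class, over 454 counted steps, the correction has its median at -4.1 kcal/mol; -4.3 kcal/mol to -3.8 kcal/mol holds four of five; this step lies at the lower end of that range.

On a further step of the class the estimate of the reaction energy with zero-point energy is its electronic reaction energy less 4.1 kcal/mol, give or take 0.3 kcal/mol, that range's farthest reach from its median; the margins told here describe the correction's spread, not the reaction energy's accuracy.

Here the rule by the count of molecules yields 26.5 kcal/mol and the calculation 26.0 kcal/mol: a gap of 0.5 kcal/mol, inside that rule's margin of 1.4 kcal/mol.

The class's rule, worked likewise: 30.3 kcal/mol less 4.1 kcal/mol gives 26.2 kcal/mol, 0.2 kcal/mol from the computed 26.0 kcal/mol, inside the class's margin of 0.3 kcal/mol; the nearer estimate is the class's. On the same geometries the more reliable ωB97M-V/def2-TZVP gives this step an electronic reaction energy of +24.8 kcal/mol.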